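The left side of `[CH3:9][OH:6].CC(C)[N:8]=[C:3](C)C>>[CH2:9]=[O:6].CC(C)[NH:8][CH:3](C)C` holds two molecules: methanol has a hydroxyl group on C9, and the imine has two methyl groups on C3 and an isopropyl group on N8. As drawn, from left to right, this step is an uncatalysed transfer of two hydrogens from an alcohol to an imine. In methanol, `[CH3:9][OH:6]`, the carbon C9 bears the oxygen O6 and three hydrogens, and O6 bears one hydrogen, H6. One of the three hydrogens on C9 is here called H9; the other two stay on C9 and take part in none of the bond changes. The imine, `C[C:3](C)=[N:8]C(C)C`, has a double bond between C3 and N8. C3 bears two methyl groups and no hydrogen, and N8 bears the isopropyl group and no hydrogen. Both molecules are neutral as drawn, with no formal charge on any atom, and the equation holds no third species. Each reacting atom of the imine lacks a hydrogen that the alcohol is able to supply: the alcohol offers H9 on carbon and H6 on oxygen. Two bonds to hydrogen break and two form. H9 passes from C9 to C3: H9-C9 breaks and H9-C3 forms. H6 passes from O6 to N8: O6-H6 breaks and H6-N8 forms. In the same step, C9-O6 rises to a double bond and C3-N8 drops to a single bond. No bond between two carbons forms or breaks, and the methyl groups on C3 and the isopropyl group on N8 remain as drawn. The products are formaldehyde, `[CH2:9]=[O:6]`, in which C9 bears two hydrogens and a double bond to O6, and diisopropylamine, `CC(C)[NH:8][CH:3](C)C`, in which N8 now bears the former H6 and C3 now bears the former H9. In this class two molecules meet at the saddle point; level, geometries and harmonic frequencies: B3LYP-D3(BJ)/def2-SVP; ideal gases, 298.15 K, 1 atm each; barriers count from the separated molecules. From electronic to Gibbs free energy a barrier adds three changes: zero-point energy, thermal enthalpy, and entropy times minus the temperature. In electronic energy 17.8 kcal/mol, in free energy 31.7 kcal/mol: this reaction's correction comes to +13.9 kcal/mol. By itself the entropy term is +15.6 kcal/mol: two molecules that moved freely are one unit at the saddle point, and that motion is now vibration. 76 reactions of the class are counted: their median correction is +10.6 kcal/mol, and four of five run from +10.0 kcal/mol to +12.3 kcal/mol; here it lies over that range. Adding 10.6 kcal/mol to the electronic barrier of each of these reactions gave the one in free energy to within 1.7 kcal/mol in at least four cases in five: the margin to keep. 17.8 kcal/mol plus 10.6 kcal/mol makes 28.4 kcal/mol; computed: 31.7 kcal/mol; the gap, 3.3 kcal/mol, lies outside the margin. With the geometries unchanged, a better level, ωB97M-V/def2-TZVP, gives this step an electronic barrier of 28.6 kcal/mol.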